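`c1ccc(-[c:4]2[n:11][cH:5][cH:7][n:3][n:6]2)cc1.CS[CH:9]=[CH2:2]>>CS[C@@H:9]1[C@:4]2(c3ccccc3)[N:11]=[CH:5][C@@H:7]([N:3]=[N:6]2)[CH2:2]1`

`c1ccc(-[c:4]2[n:11][cH:5][cH:7][n:3][n:6]2)cc1.C[Se][CH:9]=[CH2:2]>>C[Se][C@@H:9]1[C@:4]2(c3ccccc3)[N:11]=[CH:5][C@@H:7]([N:3]=[N:6]2)[CH2:2]1`

Each of the two reactions drawn here, read from left to right, is a Diels-Alder reaction of an azine with an alkene or allene.

The single change between the two structures is the group on C9: the methylthio member carries a methylthio group there, the methylseleno member a methylseleno group. Sulfur in one drawing, selenium in the other, and every other atom is the same. Both reactions use one triazine, a six-membered ring of three nitrogens, N3, N6 and N11, and three carbons, C4, C5 and C7, with a phenyl group on C4. C4 and C7 stand opposite each other across this ring. The other partner is methyl vinyl sulfide in the methylthio member and methyl vinyl selenide in the methylseleno member. Its double bond is C9-C2, and C2 is a plain methylene end.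

In each reaction C4-C9 forms and C7-C2 forms, and no bond breaks as drawn. The varied group therefore sits on an atom that gains a bond. C9-C2 drops to a single bond. In the ring, N6-N3 and N11-C5 each rise to a double bond, while C4-N6, C4-N11, N3-C7 and C5-C7 each drop to a single bond. Each product is a bridged bicycle: C4 and C7 are the bridgeheads, linked by three two-atom bridges, N11-C5, N6-N3 and C9-C2. The phenyl group stays on C4.

All barriers here are electronic energies from one level, B3LYP-D3(BJ)/def2-SVP; either member's barrier starts from the separated molecules; at 1.0 kcal/mol or less a gap counts as too close to call; each structure is the one optimised in the gas phase, and the solvent model is laid on it by a single point.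

In the gas phase the barrier is 13.1 kcal/mol for the methylthio member and 14.7 kcal/mol for the methylseleno member: the two lie 1.6 kcal/mol apart, and the methylthio member has the lower barrier.

In a conductor-like polarizable continuum model of toluene the calculation gives 13.1 kcal/mol for the methylthio member and 14.7 kcal/mol for the methylseleno member; the methylthio member's is the lower by 1.6 kcal/mol.

The methylthio member's barrier moves by 0.0 kcal/mol from the gas phase to the conductor-like model of toluene, the methylseleno member's by 0.0 kcal/mol; the gap, the methylseleno member's barrier less the methylthio member's, stays at +1.6 kcal/mol: no move, to the tenth.

Among 406 counted pairs that 314 reactions of the class form, a single barrier moves by a median of 0.5 kcal/mol, the gap of a pair by a median of 0.3 kcal/mol, signs left aside; eight of ten gaps keep within 0.7 kcal/mol; where the gap is called in the gas phase, in 254 pairs, the order holds in the conductor-like model of toluene in 222, turns in none and is too close to call in 32; this pair is one of those counted.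

If a further pair of this class is in question, the estimate of the gap in the conductor-like model of toluene is the gap in the gas phase, to within 0.7 kcal/mol in eight cases of ten; a single barrier moves further, though by less than twice as much: 0.5 kcal/mol in the median against 0.3 kcal/mol; what is counted is how the change of medium carries through a pair, not the error of the continuum model.

For this pair the gap's move is 0.0 kcal/mol: within the 0.7 kcal/mol of eight in ten; the pair's order holds: the methylthio member has the lower barrier in the gas phase and in the conductor-like model of toluene.

How often such an estimate holds was counted on some computed cases of the class; for further cases it may hold less often.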